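What does a methylthio group on the end of the diene do to the barrier of its ring closure with this aldehyde?

Let's begin with the drawings. The hydrogen member is `[CH2:9]=[CH:6][CH:5]=[CH2:2].Clc1ccccc1[CH:1]=[O:4]>>Clc1ccccc1[C@H:1]1[CH2:9][CH:6]=[CH:5][CH2:2][O:4]1`. The methylthio member is `CS/[CH:9]=[CH:6]/[CH:5]=[CH2:2].Clc1ccccc1[CH:1]=[O:4]>>CS[C@H:9]1[CH:6]=[CH:5][CH2:2][O:4][C@@H:1]1c1ccccc1Cl`. In both, C1 is the aldehyde carbon, carrying the chlorinated benzene ring, and O4 is its oxygen. C2 is the methylene end of the diene in both. The one change sits on C9: in the hydrogen member this end is a plain methylene, and in the methylthio member the group replaces one of its hydrogens. C9 is itself an atom that gains a bond. Two bonds form, C9-C1 and C2-O4, closing a ring of six atoms. C1-O4 drops to a single bond, C9-C6 and C5-C2 drop to single bonds, and C6-C5 rises to a double bond.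

The forecaster reasoned that the aldehyde would be the electron-poor partner and that the diene would donate into its carbonyl group. It reasoned that the lone pair on sulfur would make the diene a better donor and should lower the barrier. The forecaster expected part of that benefit to be lost because a donor on C9 should steer C2 toward the carbonyl carbon and away from the oxygen. The forecaster concluded that the methylthio member would have the lower barrier, and it guessed a size for the gap.

Unless the sentence names something else, read every energy as electronic energy at ωB97M-V/def2-TZVP on geometries from B3LYP-D3(BJ)/def2-SVP in the gas phase and every barrier as measured from the separated molecules. The blind forecast that the methylthio member would have the lower barrier does not hold: the barrier in electronic energy above the separated molecules at ωB97M-V/def2-TZVP//B3LYP-D3(BJ)/def2-SVP in the gas phase for the hydrogen member, 25.3 kcal/mol, is lower than that for the methylthio member, 26.6 kcal/mol. As for the size of the gap, the blind forecast of 2.0 kcal/mol for the gap by which the methylthio member would lie below the other, both barriers taken in electronic energy above the separated molecules at ωB97M-V/def2-TZVP//B3LYP-D3(BJ)/def2-SVP in the gas phase, came out 3.3 kcal/mol too large. In the calculation, the barrier in electronic energy above the separated molecules at ωB97M-V/def2-TZVP//B3LYP-D3(BJ)/def2-SVP in the gas phase of the methylthio member lies 1.3 kcal/mol above that of the hydrogen member.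

Now take the two transition states. Each is exo, its reacting atoms forming a ring of six atoms. The group stands on C9. The bond to ask about next is C9-C1. In the optimised structures, C9-C1 at the transition state of the methylthio member, 2.27 Å, is longer than that bond at the transition state of the hydrogen member, 2.13 Å. The other bond to ask about joins the methylene end to the oxygen: C2-O4 at the transition state of the hydrogen member, 1.95 Å, is longer than that bond at the transition state of the methylthio member, 1.80 Å.

Bond orders give a second view of these two bonds, and by bond order is meant the Wiberg bond order in the IAO basis, at B3LYP-D3(BJ)/def2-SVP. How far have they come? The mean share of their change in bond order that the two forming bonds have made at the transition state of the hydrogen member, 43%, and that at the transition state of the methylthio member, 44%, are about the same. C9-C1 and C2-O4 are about equally far along at the transition state of the hydrogen member. How evenly do the two bonds change across the pair? The synchronicity at the transition state of the methylthio member, 0.78, is smaller than that at the transition state of the hydrogen member, 0.99. As for the place on the path, the transition state is central in both members.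

At the end of the step, with the ring closed, the reaction energy in electronic energy between the separate, relaxed molecules of the two sides at ωB97M-V/def2-TZVP//B3LYP-D3(BJ)/def2-SVP in the gas phase for the methylthio member, -24.8 kcal/mol, is higher than that for the hydrogen member, -26.5 kcal/mol. A second pair of barriers stands beside the first: the barrier in electronic energy above the separated molecules at B3LYP-D3(BJ)/def2-SVP in the gas phase for the hydrogen member, 19.8 kcal/mol, and that for the methylthio member, 19.1 kcal/mol, are about the same.

Does the C9-C1 distance at the transition state go along with the barrier here?

In this pair the lower barrier in electronic energy above the separated molecules at ωB97M-V/def2-TZVP//B3LYP-D3(BJ)/def2-SVP in the gas phase goes with the shorter C9-C1 distance at the transition state.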